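`C[C:9]#[N+:4][CH2-:5].CC(C)(C)[C:1]#[CH:3]>>CC(C)(C)[C:1]1=[CH:3][CH2:5][N:4]=[C:9]1C`

`C[C:9]#[N+:4][CH2-:5].CCO[C:1]#[CH:3]>>CCO[C:1]1=[CH:3][CH2:5][N:4]=[C:9]1C`

As drawn, from left to right, either reaction is a 1,3-dipolar cycloaddition of a nitrile ylide to an alkyne.

In both reactions the same nitrile ylide is one partner: a chain of C9, N4 and C5, with a methyl group on C9, a triple bond from C9 to N4, a formal positive charge on N4 and a formal negative charge on the methylene end, C5. The other partner in each is a terminal alkyne, whose C1 carries the substituent and whose C3 carries a hydrogen. In the tert-butyl member that substituent is a tert-butyl group, joined to C1 through its quaternary carbon; in the ethoxy member it is an ethoxy group, joined to C1 through its oxygen. This is the one group that is changed, and it stands directly on C1, an atom that gains a bond. Two bonds form, the same two in both members: C9-C1 and C5-C3. No bond breaks as drawn. C1-C3, a triple bond in the alkyne, is drawn as a double bond in the product. Each product is a neutral five-membered ring containing one nitrogen atom. In it C9 bears the methyl group and is double-bonded to N4, and C5 is a methylene between N4 and C3.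

The zero of both barriers is the separated molecules; the energies at both levels rest on the geometries optimised at B3LYP-D3(BJ)/def2-SVP; no lower barrier is named where the two lie within 1.0 kcal/mol; the barriers are given in electronic energy, in the gas phase.

At B3LYP-D3(BJ)/def2-SVP one finds a barrier of 6.3 kcal/mol for the tert-butyl member and of 4.7 kcal/mol for the ethoxy member: the two lie 1.6 kcal/mol apart, and the ethoxy member has the lower barrier.

At ωB97M-V/def2-TZVP the calculation gives 8.5 kcal/mol for the tert-butyl member and 7.1 kcal/mol for the ethoxy member; the ethoxy member's is the lower by 1.4 kcal/mol.

Going from B3LYP-D3(BJ)/def2-SVP to ωB97M-V/def2-TZVP, the barrier of the tert-butyl member moves by +2.2 kcal/mol, that of the ethoxy member by +2.4 kcal/mol; the gap between the two, counted as the ethoxy member's barrier less the tert-butyl member's, changes from -1.6 kcal/mol to -1.4 kcal/mol, by 0.2 kcal/mol.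

Over 242 counted pairs, made of 245 reactions of this class, 2.7 kcal/mol is the median size of a barrier's move and 0.4 kcal/mol that of a gap's; eight of ten gaps move by 0.7 kcal/mol or less; the order that is called at B3LYP-D3(BJ)/def2-SVP, in 167 pairs, stands at ωB97M-V/def2-TZVP in 131, is turned round in none and is too close to call in 36; this pair is among those counted.

Where a further pair of the class comes in, the gap at B3LYP-D3(BJ)/def2-SVP carries over to ωB97M-V/def2-TZVP as it is, within 0.7 kcal/mol in eight cases of ten; against a gap's 0.4 kcal/mol, a barrier's own median move is 2.7 kcal/mol: twice as much or more; the 0.7 kcal/mol comes from the spread of the gaps' moves and says nothing of the error of either level.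

Worked on this pair: a move of 0.2 kcal/mol, within the allowance of 0.7 kcal/mol; the order of the two holds, with the ethoxy member the lower at B3LYP-D3(BJ)/def2-SVP as at ωB97M-V/def2-TZVP.

How often such an estimate holds was counted on some computed cases of the class; for further cases it may hold less often.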